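Question: for the rearrangement `C[C:8](C)=[C:2](N)[CH2:9][CH:4]=O>>C[C:8](C)([CH:4]=O)[C:2](N)=[CH2:9]`, describe how the bonds change along the reaction path, locate the transition state, and give the barrier.

The bonds change within a ring of four atoms: C8, C2, C9 and C4. In the reactant `C[C:8](C)=[C:2](N)[CH2:9][CH:4]=O`, C4 is the carbon of the aldehyde group and is attached to the methylene carbon C9. C9 is attached to C2, which carries the amino group. C2 is joined by a double bond to C8, which carries two methyl groups. In the product `C[C:8](C)([CH:4]=O)[C:2](N)=[CH2:9]`, the aldehyde carbon C4 sits on C8, and C9 has become a terminal methylene group.

Reading the two structures against each other gives four changes. C8-C4 forms. C9-C4 breaks. C9-C2 rises to a double bond. C2-C8 drops to a single bond. The aldehyde group thus moves from one end of a chain of three carbons to the other end, and the double bond shifts in the opposite direction.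

Three things are open. How are the two bonds to C4 placed at points along the path? Where on the path does the transition state lie? How high is the barrier?

Two conventions are needed for the answer. For the bonding, the bond orders are of Wiberg's kind, in the IAO basis. For the energies, the level is B3LYP-D3(BJ)/def2-SVP in the gas phase and the energies are given in electronic energy, unless something else is named; a barrier is counted from the minimum at the reactant end of the path.

The place to look is C4 and its two partners, C8 and C9. The path is followed from the reactant end, and the middle of the stretch is taken as one point of inspection. In the optimised path, 50% into the stretch of the path in which the bonds change, the electronic energy at B3LYP-D3(BJ)/def2-SVP in the gas phase stands at 42.4 kcal/mol above the minimum at the reactant end of the path; C8-C4 is 1.92 Å long (bond order 0.45), C9-C4 is 1.78 Å long (0.67).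

Does the change of bonding run through separate stages? According to the calculation, along the path the bonds change in one stage. For each of the two bonds to C4 there is a point of its own: C8-C4 is half changed at 52% of the stretch of the path in which the bonds change, and C9-C4 is half changed at 58% of that stretch.

Where is the top of the path? The computed profile shows that the transition state comes at 55% of that stretch, and judged by how far the bond changes have come, the transition state is central.

Beyond the top, the same two distances from C4 are the thing to look at again, now on the product side. There, 73% into the stretch of the path in which the bonds change, the electronic energy at B3LYP-D3(BJ)/def2-SVP in the gas phase stands at 31.1 kcal/mol above the minimum at the reactant end of the path; C8-C4 is 1.66 Å long (bond order 0.81), C9-C4 is 2.15 Å long (0.24).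

What remains is the height of the top itself. The path has a barrier of 43.4 kcal/mol in electronic energy above the minimum at the reactant end of the path at B3LYP-D3(BJ)/def2-SVP in the gas phase. A second energy evaluation on the same geometries yields a barrier of 42.2 kcal/mol in electronic energy above the minimum at the reactant end of the path at ωB97M-V/def2-TZVP//B3LYP-D3(BJ)/def2-SVP in the gas phase.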